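The four-carbon chain of `Cl/[CH:3]=[CH:5]/[CH:9]=[CH2:1]` runs C3, C5, C9, C1. C3 carries the chlorine, while C1 is an unsubstituted methylene end. In `C[N:2]=[O:7]` the nitrogen N2 bears a methyl group and is doubly bonded to O7, which carries nothing else.

Which bonds change can be read from the product `C[N:2]1[C@H:3](Cl)[CH:5]=[CH:9][CH2:1][O:7]1`. C3-N2 forms and C1-O7 forms, so a ring closes. C5-C9 rises to a double bond. C3-C5 drops to a single bond, C9-C1 drops to a single bond, and N2-O7 drops to a single bond. At the transition state the reacting atoms form a ring of six atoms, and the shape is endo.

How high should the barrier be? The forecaster reasoned that the double bond between nitrogen and oxygen is weak and polarised, and that its empty orbital would interact well with the chain. It reasoned that the chlorine on C3 would make the chain somewhat less willing toward such a partner. The forecaster expected the climb to stay under that of an all-carbon case.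

And the reaction energy? The forecaster argued that two pi bonds would be traded for two sigma bonds in an unstrained ring, so that the step should release a good deal of energy.

A convention comes before any value: unless something else is named, an energy here is an electronic energy at ωB97M-V/def2-TZVP on geometries from B3LYP-D3(BJ)/def2-SVP in the gas phase, and a barrier is counted from the separated molecules. For this saddle point the calculation finds a barrier in electronic energy above the separated molecules at ωB97M-V/def2-TZVP//B3LYP-D3(BJ)/def2-SVP in the gas phase that comes to 13.6 kcal/mol. On the climb, the blind forecast of 12.0 kcal/mol for the barrier in electronic energy above the separated molecules at ωB97M-V/def2-TZVP//B3LYP-D3(BJ)/def2-SVP in the gas phase lies 1.6 kcal/mol under the calculated value and counts as a hit. The two sides of the equation are separated by a reaction energy in electronic energy between the separate, relaxed molecules of the two sides at ωB97M-V/def2-TZVP//B3LYP-D3(BJ)/def2-SVP in the gas phase that comes to -38.7 kcal/mol. The blind forecast of -35.0 kcal/mol for the reaction energy in electronic energy between the separate, relaxed molecules of the two sides at ωB97M-V/def2-TZVP//B3LYP-D3(BJ)/def2-SVP in the gas phase lies 3.7 kcal/mol over the calculated value.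

What does the kind of energy do to the same saddle point? With vibrations in their ground state included, one obtains a barrier in electronic energy with zero-point energy above the separated molecules at ωB97M-V/def2-TZVP//B3LYP-D3(BJ)/def2-SVP in the gas phase that comes to 16.0 kcal/mol. The thermal step onward leads to a barrier in enthalpy above the separated molecules at ωB97M-V/def2-TZVP//B3LYP-D3(BJ)/def2-SVP in the gas phase that comes to 14.9 kcal/mol. The free energy in its plainest form is a barrier in free energy (harmonic, 1 atm) above the separated molecules at ωB97M-V/def2-TZVP//B3LYP-D3(BJ)/def2-SVP in the gas phase that comes to 28.9 kcal/mol. Treating the low modes differently yields a barrier in free energy (low modes after Grimme, 1 atm) above the separated molecules at ωB97M-V/def2-TZVP//B3LYP-D3(BJ)/def2-SVP in the gas phase that comes to 29.0 kcal/mol.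

The standard state of a free energy for dissolved species fixes each of them at unit molar concentration in place of unit pressure. With that choice the computed value is a barrier in free energy (low modes after Grimme, 1 M) above the separated molecules at ωB97M-V/def2-TZVP//B3LYP-D3(BJ)/def2-SVP in the gas phase that comes to 27.1 kcal/mol.

From where is the count taken? The two partners can form a complex ahead of the saddle point, and starting there the calculation has a barrier in electronic energy above the complex of the two partners at ωB97M-V/def2-TZVP//B3LYP-D3(BJ)/def2-SVP in the gas phase that comes to 14.3 kcal/mol. The same starting point with the molar free energy shows a barrier in free energy (low modes after Grimme, 1 M) above the complex of the two partners at ωB97M-V/def2-TZVP//B3LYP-D3(BJ)/def2-SVP in the gas phase that comes to 18.1 kcal/mol.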